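How does an ethoxy oxygen get from one end of a three-carbon unit to the other in a single step? I write the reaction out: `CC[O:8][CH2:9][C:6]#[CH:5]>>CC[O:8][CH:5]=[C:6]=[CH2:9]`.

I read the reactant. O8 carries an ethyl group and is bonded to C9, a methylene carbon. C9 is bonded to C6, and C6 holds a triple bond to C5, the terminal carbon with one hydrogen.

I read the product. O8 now sits on C5. C9 is a terminal methylene, and C6 is the middle carbon of an allene.

I list the changes. O8-C5 forms. O8-C9 breaks. C6-C5 drops to a double bond. C9-C6 rises to a double bond. No hydrogen changes its place. The ethyl group stays on O8 throughout.

I count the ring. O8, C9, C6 and C5 make four reacting atoms, so the transition state is a four-membered ring with O8 held between both carbon ends.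

What are the two oxygen distances there? For reference, the calculation gives O8-C9 measuring 1.42 Å in the reactant as the data set optimised it and O8-C5 measuring 1.38 Å in the product as the data set optimised it. At the saddle point, O8-C5 at the transition state, 1.73 Å, is shorter than O8-C9, 1.78 Å.

How much bonding does each contact hold? A word on definitions: bond orders are Wiberg bond orders in the IAO basis and charges are IAO charges, at B3LYP-D3(BJ)/def2-SVP on the data set's geometries. The calculation gives an O8-C5 bond order of 0.59 at the transition state and an O8-C9 bond order of 0.60. On each bond's share of its change: O8-C5 stands at 56% of its change in bond order, and O8-C9 stands at 39% of its change in bond order.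

What of the carbon skeleton? The calculation gives a C6-C5 bond order of 2.09 and a C9-C6 bond order of 1.24.

Which side does the saddle point look like? On average, the two forming and breaking bonds have made 48% of their change in bond order on average, and the saddle point is central.

Is this truly the oxygen shift? The vibrational analysis gives a single imaginary frequency of 427i cm-1.

Now the energies. I fix the convention: what follows is enthalpy at B97-D3/def2-mSVP in the gas phase wherever nothing else is named, with each barrier counted from the reactant as the data set optimised it. The energies at B97-D3/def2-mSVP are those of the data set of Grambow, Pattanaik and Green; the set checked that the motion of the imaginary mode fits the bonds that change and reports no path followed down from the saddle point; bond orders, charges and any energy named at B3LYP-D3(BJ)/def2-SVP are ours, on the data set's geometries.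

How high is the climb? The calculation gives a barrier of 56.5 kcal/mol in enthalpy at B97-D3/def2-mSVP in the gas phase (above the reactant as the data set optimised it).

How do the two sides compare? The calculation gives a reaction energy of -8.9 kcal/mol in enthalpy at B97-D3/def2-mSVP in the gas phase (between the two sides as the data set optimised them).

And the way back? The calculation gives a reverse barrier of 65.3 kcal/mol in enthalpy at B97-D3/def2-mSVP in the gas phase (above the product as the data set optimised it).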